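Which groups sit on the reacting atoms of `[CH:3]#[N+:9][NH-:8].c1cc([C:2]#[CH:5])ccn1>>c1cc(-[c:2]2[nH:8][n:9][cH:3][cH:5]2)ccn1`? The step drawn here, read from left to right, is a 1,3-dipolar cycloaddition of a nitrile imine to an alkyne.

In the nitrile imine `[CH:3]#[N+:9][NH-:8]`, each of the two ends bears a hydrogen and no other group. C3 is triply bonded to N9, the atom with the formal positive charge. N8, singly bonded to N9, has the formal negative charge.

And on the alkyne `[CH:5]#[C:2]c1ccncc1`? C5 is its terminal carbon and bears a hydrogen. C2, at the other end of the triple bond C5-C2, bears a pyridine ring, joined through the ring carbon opposite the ring nitrogen.

Which bonds are new? Two bonds form: C3-C5 joins the carbon end of the nitrile imine to the terminal alkyne carbon, and N8-C2 joins its nitrogen end to the carbon that bears the pyridine ring.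

What does the product look like? In `c1cc(-[c:2]2[cH:5][cH:3][n:9][nH:8]2)ccn1`, C2, N8, N9, C3 and C5 make a five-membered ring with two adjacent nitrogens. C3-N9 and C5-C2, triple bonds in the reactants, are ring bonds there, and the formal charges on N8 and N9 are gone.

Each barrier stands above the separated molecules; every barrier here is an electronic energy at B3LYP-D3(BJ)/def2-SVP; every structure stays as optimised in the gas phase; a solvent model changes the energy alone. This step has a barrier of 4.6 kcal/mol in the gas phase and one of 5.6 kcal/mol in a conductor-like polarizable continuum model of toluene: a change of +1.0 kcal/mol. Taking the 341 counted steps of the class together, the median of the shifts is +1.2 kcal/mol, and +0.8 kcal/mol to +1.7 kcal/mol is the span of eight in ten; this step belongs to those counted and lies within that span. As for a further step of this class, add 1.2 kcal/mol to the value in the gas phase, and the result estimates that step's barrier in the conductor-like model of toluene, in most cases within 0.5 kcal/mol (so far does the span reach from its median); the margin is on the shift alone, not on how true the continuum model is. Worked through for this step, 4.6 kcal/mol plus 1.2 kcal/mol equals 5.8 kcal/mol; in the conductor-like model of toluene the calculation finds 5.6 kcal/mol, a distance of 0.2 kcal/mol, inside the margin; without the 1.2 kcal/mol of the rule the gap is 1.0 kcal/mol.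

How often such an estimate holds was counted on some computed cases of the class; for further cases it may hold less often.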